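`CO[C:8]1=[C:3](Cl)[CH2:7][O:2][C:4](=O)[CH2:9]1>>CO[C:8]([C:3](Cl)=[CH2:7])=[CH2:9].O=[C:4]=[O:2]`

`C[C:8]1=[C:3](Cl)[CH2:7][O:2][C:4](=O)[CH2:9]1>>C[C:8]([C:3](Cl)=[CH2:7])=[CH2:9].O=[C:4]=[O:2]`

As drawn, from left to right, either reaction is a retro-hetero-Diels-Alder loss of carbon dioxide from a 3,6-dihydro-2-pyranone to a diene.

One group separates the two starting molecules: the methoxy member has a methoxy group on C8, and the methyl member has a methyl group on that atom. Everything else in the drawings is identical. Each molecule is a six-membered ring of C8, C3, C7, O2, C4 and C9. C8 and C3 carry the ring's carbon-carbon double bond, and C3 also holds a chlorine. C7 and C9 are methylene carbons. C4 is a carbonyl carbon bonded to the ring oxygen O2, an ester link within the ring. In both reactions two ring bonds break, C9-C4 and C7-O2, and no bond forms between atoms that were apart. C9-C8 rises to a double bond, C3-C7 rises to a double bond, and C8-C3 drops to a single bond. O2-C4 rises to a double bond. The changed group stands on C8, an atom that keeps both its ring neighbours and sits next to C9, one end of a breaking bond. The products are carbon dioxide, built from C4, O2 and the carbonyl oxygen, and a diene with the chain C9, C8, C3, C7, carrying chlorine on C3 and the changed group on C8.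

Both kinds of energy rest on the geometries computed at B3LYP-D3(BJ)/def2-SVP, and the harmonic frequencies are computed there too; all barriers here come from one level, B3LYP-D3(BJ)/def2-SVP, in the gas phase; both members' barriers are counted from the reactant at its lowest located minimum; which barrier is the lower is said only for gaps over 1.0 kcal/mol; 298.15 K and 1 atm, ideal gas, are the conditions of the free energies.

In electronic energy the barrier is 32.5 kcal/mol for the methoxy member and 41.3 kcal/mol for the methyl member, a gap of 8.8 kcal/mol with the methoxy member as the lower.

In free energy the calculation gives 31.0 kcal/mol for the methoxy member and 39.3 kcal/mol for the methyl member; between the two lies a gap of 8.3 kcal/mol, the methoxy member being the lower.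

The barriers move by -1.5 kcal/mol for the methoxy member and by -2.0 kcal/mol for the methyl member between electronic energy and free energy; the gap between the two, counted as the methyl member's barrier less the methoxy member's, changes from +8.8 kcal/mol to +8.3 kcal/mol, by 0.5 kcal/mol.

Across 387 counted pairs of 306 reactions in this class, 2.1 kcal/mol is the median size of a barrier's move and 0.5 kcal/mol that of a gap's; eight of ten gaps move by 1.1 kcal/mol or less; where the gap is called in electronic energy, in 267 pairs, the order holds in free energy in 242, turns in 1 and is too close to call in 24; the count takes in this pair too.

If a further pair of this class is in question, the gap in free energy is estimated as the gap in electronic energy, plus or minus 1.1 kcal/mol in eight cases of ten; the barriers themselves move at least twice as far: 2.1 kcal/mol in the median against 0.5 kcal/mol; what is counted is what the change of the kind of energy does to a pair's gap, not the error of the harmonic treatment.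

With 0.5 kcal/mol, the move of this pair's gap lies within the allowance of 1.1 kcal/mol; the pair's order holds: the methoxy member has the lower barrier in electronic energy and in free energy.

How often such an estimate holds was counted on some computed cases of the class; for further cases it may hold less often.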